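`[CoH:4]<-1(<-[C-]#[O+])(<-[CH2:3]=[CH:1]1C[C@H](c1ccc2ccccc2n1)N[C@@H](CO)c1ccccc1)(<-[C-]#[O+])<-[P:2](C)(C)C`

Next to the metal Co4 sit hydrogen H4 and the alkene C1-C3, and the chain on C1 carries a quinolyl group and an amino alcohol with a phenyl ring. The step reads: `[CoH:4]<-1(<-[C-]#[O+])(<-[CH2:3]=[CH:1]1C[C@H](c1ccc2ccccc2n1)N[C@@H](CO)c1ccccc1)(<-[C-]#[O+])<-[P:2](C)(C)C>>[Co:4](<-[C-]#[O+])([CH2:3][CH2:1]C[C@H](c1ccc2ccccc2n1)N[C@H](c1ccccc1)CO)(<-[C-]#[O+])<-[P:2](C)(C)C`

An arrow marks a ligand atom that lends electrons to the metal, and neighbouring carbons with arrows are held side-on as one unit. The step is a hydride shift from cobalt to the inner carbon of a bound alkene. In the starting complex Co4 holds trimethylphosphine and two carbon monoxide ligands. The coordinates and energies were computed with OrbMol v2 (a neural network potential); OrbMol v2 approximates ωB97M-V/def2-TZVPD, and a small network trained at this level on similar steps corrected energies and geometries alike. The alkene starts lined up with the bond from Co4 to H4. C1-H4 forms, and Co4-H4 and Co4-C1 pass into an agostic contact. Across the step C3 stays bonded to Co4 and becomes an alkyl carbon, while the quinolyl group and the amino alcohol remain on the chain. On Co4, P2 starts beside H4, and at the end it still stands beside H4. At the end H4 and C1 are held by Co4 in an agostic contact that is not drawn.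

The forecaster saw the drawing, the kind of step, the method and a note on the starting form, and no number. The forecaster reasoned that H4 needed only a short slide from Co4 onto C1, with C3 staying on the metal. It judged the cobalt-hydrogen bond weak and took the strongly donating phosphine to make H4 more electron-rich. It reasoned that the carbon monoxide ligands kept the metal from holding the alkene too tightly, leaving the start without deep stabilisation. It expected little added strain from the long chain on C1, as hydrogen is small and the chain moves away from the metal when the alkyl forms. It weighed the bonds gained against those lost and judged the step mildly downhill, with a neighbouring carbon-hydrogen bond of the new alkyl leaning into the open site and the nitrogen groups perhaps helping slightly. It pictured the saddle point as a hydrogen bridging cobalt and carbon while still near the metal, with the cobalt-hydrogen bond stretched only modestly and the new carbon-hydrogen bond far from finished.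

The outcome follows in energy first, then in bond lengths. The zero is the starting form, in gas-phase electronic energy. The step has an activation barrier of 2.2 kcal/mol. The path was followed from one starting conformer. The guess for the barrier, 7.5 kcal/mol, came out 5.3 kcal/mol too high. The end lies 5.8 kcal/mol below the start. The guess for end minus start, -3.0 kcal/mol, lay 2.8 kcal/mol too high. The profile also holds a return barrier of 8.0 kcal/mol. One barrier of the step, forward or back, lies near the method's error. Zero-point energy is not part of the electronic energies, and a hydrogen moves in this step.

Where does the hydrogen stand at the top? C1-H4 is 1.65 Å at the top and 1.17 Å at the finish. On C1-H4 at the saddle point the forecaster named 1.68 Å, which is 0.03 Å too long. Co4-H4 reads 1.50 Å at the top, against 1.48 Å at the outset and 1.73 Å at the finish. The forecast of 1.54 Å for Co4-H4 at the saddle lay 0.04 Å too long. Co4-C1 runs from 2.22 Å at the outset to 2.14 Å at the top and to 2.22 Å at the finish. Co4-C3 is 2.07 Å at the top and 1.95 Å at the finish. At the outset C1-C3 is 1.36 Å, at the top 1.40 Å, at the finish 1.50 Å. Co4-P2 moves from 2.18 Å at the outset to 2.19 Å at the top and to 2.23 Å at the finish. At the top the angle C3-Co4-H4 comes to 89°.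

One arrangement of the ligands was computed. The complex was treated as a singlet at all three points. No other reactive group of the molecule was tried. The other steps of the cycle were left out. The calculation did not choose which carbon ends on cobalt; the drawing set it.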